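Could you walk me through this reaction from the left side to the right: `N#C[C:2]#[N+:1][CH-:4][C:6]1=[C:5]([CH3:9])CCCC1>>N#C/[CH:2]=[N:1]/[CH:4]=[C:6]1/CCCC[C:5]1=[CH2:9]`?

Gladly, and we begin at the reactant end of the path, where every bond stands as drawn in `[CH3:9][C:5]1=[C:6]([CH-:4][N+:1]#[C:2]C#N)CCCC1`. The molecule has a six-membered ring of carbon atoms. Two of those ring atoms are C5 and C6, joined by a double bond. C5 carries a methyl group, whose carbon is C9, and one of the hydrogens on C9 is H9. C6 carries C4, a carbon with one hydrogen and a formal negative charge. C4 is bonded to N1, which has a formal positive charge, and N1 is triple-bonded to C2. C2 carries the cyano group and has no hydrogen at all.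

Now read the right side, `[CH2:9]=[C:5]1CCCC/[C:6]1=[CH:4]/[N:1]=[CH:2]/C#N`. The former H9 stands on C2, and N1 has a double bond to C2. C9 has become a methylene end on the ring. Compare the two drawings atom by atom: H9-C9 breaks and H9-C2 forms, in the same step. C9-C5 rises to a double bond, C6-C4 rises to a double bond, and C5-C6 drops to a single bond. So the ring carries two double bonds outside it on the right side, one at C5 and one at C6. As drawn, from left to right, this step is a [1,6] shift of hydrogen from a methyl group, cis to the dipole on the far carbon of the vinyl group, to the nitrile carbon of a C-vinyl nitrile ylide, giving a 2-azatriene.

Now we follow the path itself. The level is B3LYP-D3(BJ)/def2-SVP in the gas phase, the energies are given in electronic energy and a barrier is counted from the minimum at the reactant end of the path, unless something else is named. Bond orders are Wiberg bond orders in the IAO basis. The path has a single stage. Look at H9 and its distances to C9 and C2: at 2% of the stretch of the path in which the bonds change, the electronic energy at B3LYP-D3(BJ)/def2-SVP in the gas phase is 5.3 kcal/mol above the minimum at the reactant end of the path, with H9-C2 at 2.04 Å (bond order 0.05), H9-C9 at 1.11 Å (0.89).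

Where does the transition state lie? The transition state comes at 54% of the stretch of the path in which the bonds change. What do H9-C9 and H9-C2 look like there? At 54% of the stretch of the path in which the bonds change, the electronic energy at B3LYP-D3(BJ)/def2-SVP in the gas phase is 13.0 kcal/mol above the minimum at the reactant end of the path, with H9-C2 at 1.39 Å (bond order 0.41), H9-C9 at 1.32 Å (0.50). How far along is that, counted over both bonds? Early or late is judged here by the bond orders: on average the two forming and breaking bonds have come 46% of their way at the transition state (early under 40%, late over 60%), which makes it central; the place on the way, in per cent of the stretch, is a second measure. How high is the transition state? The calculation finds a barrier of 13.0 kcal/mol above the minimum at the reactant end of the path, in electronic energy at B3LYP-D3(BJ)/def2-SVP in the gas phase. Beside it stands a barrier of 16.6 kcal/mol above the minimum at the reactant end of the path, in electronic energy at ωB97M-V/def2-TZVP//B3LYP-D3(BJ)/def2-SVP in the gas phase.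

Turn once more to H9, C9 and C2: at 94% of the stretch of the path in which the bonds change, the electronic energy at B3LYP-D3(BJ)/def2-SVP in the gas phase is 1.1 kcal/mol above the minimum at the reactant end of the path, with H9-C2 at 1.10 Å (bond order 0.85), H9-C9 at 1.95 Å (0.05). The path goes on beyond the point at 94% of that stretch: the energy there is still 10.6 kcal/mol above the minimum at the product end of the path. For the whole step, the calculation gives a reaction energy that comes to -9.5 kcal/mol between the minima at the two ends of the path, in electronic energy at B3LYP-D3(BJ)/def2-SVP in the gas phase.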